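In `C[N:7]1[C:6](=O)[CH2:1][C@H:9]1C=O>>C[N:7]=[C:6]=O.O=C[CH:9]=[CH2:1]`, the bonds to be broken are C1-C6 and C9-N7, and the bonds that rise to double bonds are C1-C9 and N7-C6. As drawn, from left to right, this step is a [2+2] cycloreversion of a beta-lactam to an alkene and an isocyanate. The reactant, `C[N:7]1[C:6](=O)[CH2:1][C@H:9]1C=O`, is built around a four-membered ring whose members are N7, C6, C1 and C9, in that sequence around the ring. Each of the four ring bonds appears among the bonds that change, and no bond outside the ring appears there. N7 is the ring nitrogen and carries a methyl group as its one substituent outside the ring. C6 is the carbonyl carbon of the lactam: it has a double bond to its oxygen and single bonds to N7 and C1. C1 is a methylene carbon with two hydrogens, bonded to C6 and C9. C9 is the stereocentre of the molecule: it carries one hydrogen and a formyl group, and its two ring neighbours are C1 and N7. The bonds to be broken, C1-C6 and C9-N7, stand opposite each other in the ring and share no atom. The ring therefore divides into two pairs of atoms, C1 with C9 and N7 with C6, and one molecule gives two. One product is methyl isocyanate, `C[N:7]=[C:6]=O`, in which C6 now bears double bonds to N7 and to its oxygen, and N7 bears the methyl group. The other is acrolein, `O=C[CH:9]=[CH2:1]`, in which C1 is a terminal methylene carbon double-bonded to C9, and C9 carries its hydrogen and the formyl group and is no longer a stereocentre. Counted from the reactant at its lowest located minimum; in this class one molecule passes through the saddle point; all at B3LYP-D3(BJ)/def2-SVP, geometries and harmonic frequencies too, as an ideal gas at 298.15 K and 1 atm. The Gibbs free energy of activation is the electronic barrier plus the changes in zero-point energy and thermal enthalpy, plus the entropy term, which is minus the temperature times the change in entropy. In electronic energy 53.9 kcal/mol, in free energy 50.7 kcal/mol: this reaction's correction comes to -3.2 kcal/mol. The entropy term alone comes to -0.7 kcal/mol: a single molecule keeps its translation and nearly all its rotation on the way to the saddle point. Four in five of 43 counted reactions of the class show a correction from -4.8 kcal/mol to -2.3 kcal/mol, median -3.8 kcal/mol; here it lies inside that range. Taking 3.8 kcal/mol off the electronic barrier of each of these reactions gave the one in free energy to within 1.5 kcal/mol in at least four cases in five: the margin to keep. What the median correction gives here, 50.1 kcal/mol, misses the computed 50.7 kcal/mol by 0.6 kcal/mol: inside the margin.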